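In `Fc1c(F)c(F)c([N+:6](=[CH2:10])[CH-:5]/[CH:7]=[CH:1]\[CH3:3])c(F)c1F` the nitrogen N6 carries a ring with five fluorine atoms, the methylene carbon C10 and the carbon C5. N6 bears a formal positive charge and C5 a formal negative one. From C5 the chain runs through C7 and C1 to the methyl carbon C3, which holds the hydrogen H3. The change as drawn is `Fc1c(F)c(F)c([N+:6](=[CH2:10])[CH-:5]/[CH:7]=[CH:1]\[CH3:3])c(F)c1F>>Fc1c(F)c(F)c([N:6]([CH3:10])/[CH:5]=[CH:7]\[CH:1]=[CH2:3])c(F)c1F`. As drawn, from left to right, this step is a [1,6] shift of hydrogen from a methyl group, cis to the dipole on the far carbon of the vinyl group, to the methylene end of a vinyl azomethine ylide, giving an N-methyl-1-aminodiene. H3-C10 forms and H3-C3 breaks. C3-C1 rises to a double bond, C7-C5 rises to a double bond, C1-C7 drops to a single bond and N6-C10 drops to a single bond.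

How high is the barrier to this transfer, and what becomes of that number when the kind of energy or the level of theory changes? Unless something else is named, barriers are counted from the reactant at its lowest located minimum and given in electronic energy, in the gas phase, at ωB97M-V/def2-TZVP//B3LYP-D3(BJ)/def2-SVP. The calculation gives the step a 6.3 kcal/mol barrier in electronic energy above the reactant at its lowest located minimum at ωB97M-V/def2-TZVP//B3LYP-D3(BJ)/def2-SVP in the gas phase.

The first change of kind brings in zero-point energy, and the step then has a 5.2 kcal/mol barrier in electronic energy with zero-point energy above the reactant at its lowest located minimum at ωB97M-V/def2-TZVP//B3LYP-D3(BJ)/def2-SVP in the gas phase. The same change can be read as a shift: the barrier, counted from the reactant at its lowest located minimum, falls by 1.1 kcal/mol when electronic energy with zero-point energy takes the place of electronic energy at B3LYP-D3(BJ)/def2-SVP in the gas phase. Enthalpy is the next kind of energy, and here the step has a 4.1 kcal/mol barrier in enthalpy above the reactant at its lowest located minimum at ωB97M-V/def2-TZVP//B3LYP-D3(BJ)/def2-SVP in the gas phase. As a shift, the barrier, counted from the reactant at its lowest located minimum, falls by 2.2 kcal/mol when enthalpy takes the place of electronic energy at B3LYP-D3(BJ)/def2-SVP in the gas phase. Free energy comes next: the step has a 7.3 kcal/mol barrier in free energy (harmonic, 1 atm) above the reactant at its lowest located minimum at ωB97M-V/def2-TZVP//B3LYP-D3(BJ)/def2-SVP in the gas phase, and the barrier, counted from the reactant at its lowest located minimum, moves by 1.0 kcal/mol when free energy (harmonic, 1 atm) takes the place of electronic energy at B3LYP-D3(BJ)/def2-SVP in the gas phase: the two values count as about the same.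

The treatment of low modes after Grimme places the entropy of each vibration between that of a harmonic oscillator and that of a free rotor, nearer the rotor the softer the vibration, while zero-point energy and enthalpy stay harmonic. With this treatment the step has a 6.7 kcal/mol barrier in free energy (low modes after Grimme, 1 atm) above the reactant at its lowest located minimum at ωB97M-V/def2-TZVP//B3LYP-D3(BJ)/def2-SVP in the gas phase, and the barrier, counted from the reactant at its lowest located minimum, moves by 0.4 kcal/mol when free energy (low modes after Grimme, 1 atm) takes the place of electronic energy at B3LYP-D3(BJ)/def2-SVP in the gas phase: the two values count as about the same. The standard state is the last choice of this kind. Under the other standard state the step has a 7.3 kcal/mol barrier in free energy (harmonic, 1 M) above the reactant at its lowest located minimum at ωB97M-V/def2-TZVP//B3LYP-D3(BJ)/def2-SVP in the gas phase, and with the low modes treated as above it has a 6.7 kcal/mol barrier in free energy (low modes after Grimme, 1 M) above the reactant at its lowest located minimum at ωB97M-V/def2-TZVP//B3LYP-D3(BJ)/def2-SVP in the gas phase.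

The kind of energy now stays electronic, the geometries stay in place, and the level of theory is what changes. Level after level on the same structures (the saddle point and the minima on both sides, from B3LYP-D3(BJ)/def2-SVP), the barrier in electronic energy above the reactant at its lowest located minimum in the gas phase reads 3.8 kcal/mol at B3LYP-D3(BJ)/def2-SVP, 5.8 kcal/mol at B3LYP/6-31G(d), 5.5 kcal/mol at M06-2X/6-311+G(d,p), 3.6 kcal/mol at M06-2X/6-31G(d) and 6.3 kcal/mol at ωB97M-V/def2-TZVP. Each of the other levels can also be held against the level of the geometries. First, with B3LYP-D3(BJ)/def2-SVP as the reference, B3LYP/6-31G(d)//B3LYP-D3(BJ)/def2-SVP gives a barrier, counted from the reactant at its lowest located minimum, that is 2.0 kcal/mol higher, in electronic energy in the gas phase. Next, with B3LYP-D3(BJ)/def2-SVP as the reference, M06-2X/6-311+G(d,p)//B3LYP-D3(BJ)/def2-SVP gives a barrier, counted from the reactant at its lowest located minimum, that is 1.7 kcal/mol higher, in electronic energy in the gas phase. Finally, with B3LYP-D3(BJ)/def2-SVP as the reference, M06-2X/6-31G(d)//B3LYP-D3(BJ)/def2-SVP moves the barrier, counted from the reactant at its lowest located minimum, by no more than 0.2 kcal/mol, in electronic energy in the gas phase: the two values count as about the same.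

The path ends at `C=C/C=C\N(C)c1c(F)c(F)c(F)c(F)c1F`. The step has a reaction energy of -27.8 kcal/mol in electronic energy between the minima at the two ends of the path at B3LYP-D3(BJ)/def2-SVP in the gas phase. It also has a reaction energy of -31.8 kcal/mol in electronic energy between the minima at the two ends of the path at ωB97M-V/def2-TZVP//B3LYP-D3(BJ)/def2-SVP in the gas phase.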